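What sits on the reacting atoms? The step as drawn is `CCO[C@H:2]1[O:7][CH:8]=[C:3]1C>>CCO/[CH:2]=[C:3](\C)[CH:8]=[O:7]`. On the left, C2 carries an ethoxy group and a hydrogen, and its neighbours in the four-membered ring are O7 and C3. C3 carries a methyl group and is double-bonded to C8, which carries a hydrogen and is bonded to O7. The step drawn here, read from left to right, is a four-electron ring opening of a 2H-oxete.

What has to change? O7-C2 breaks, and the ring is lost. O7-C8 rises to a double bond, C3-C2 rises to a double bond, and C8-C3 drops to a single bond. On the right, the chain runs from the ethoxy group through C2 and C3 to C8 and ends at O7, with the methyl group still on C3.

The drawings name the bonds, but they carry no energy. So what has to be known? How high is the barrier to this opening, how much energy separates the two sides, and how far do those numbers differ from level to level? The saddle point and the minima on both sides were optimised at B3LYP-D3(BJ)/def2-SVP, and every other level here is a single point on those geometries.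

Energies are given in electronic energy at B3LYP-D3(BJ)/def2-SVP in the gas phase, unless something else is named, and a barrier is counted from the reactant at its lowest located minimum. Start with the barrier at the geometry's own level: the calculation finds a barrier in electronic energy above the reactant at its lowest located minimum at B3LYP-D3(BJ)/def2-SVP in the gas phase that comes to 12.0 kcal/mol. For the step as a whole, the result is a reaction energy of -31.0 kcal/mol in electronic energy between the separate, relaxed molecules of the two sides at B3LYP-D3(BJ)/def2-SVP in the gas phase.

What remains of these numbers with the dispersion term taken away and the basis set kept? A single point returns a barrier in electronic energy above the reactant at its lowest located minimum at B3LYP/def2-SVP//B3LYP-D3(BJ)/def2-SVP in the gas phase that comes to 12.2 kcal/mol. The step as a whole comes out as a reaction energy of -30.9 kcal/mol in electronic energy between the separate, relaxed molecules of the two sides at B3LYP/def2-SVP//B3LYP-D3(BJ)/def2-SVP in the gas phase. How large is the shift from that term? At B3LYP-D3(BJ)/def2-SVP, in electronic energy, the D3(BJ) dispersion term moves the barrier, counted from the reactant at its lowest located minimum, by 0.3 kcal/mol, which counts as about the same.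

What does a different basis set give? A further single point returns a barrier in electronic energy above the reactant at its lowest located minimum at B3LYP/6-31G(d)//B3LYP-D3(BJ)/def2-SVP in the gas phase that comes to 11.7 kcal/mol. The whole step there comes to a reaction energy of -30.4 kcal/mol in electronic energy between the separate, relaxed molecules of the two sides at B3LYP/6-31G(d)//B3LYP-D3(BJ)/def2-SVP in the gas phase. And how does this barrier stand against the geometry's own level? In electronic energy in the gas phase, the change from B3LYP-D3(BJ)/def2-SVP to B3LYP/6-31G(d)//B3LYP-D3(BJ)/def2-SVP moves the barrier, counted from the reactant at its lowest located minimum, by 0.3 kcal/mol, which counts as about the same.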